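Start with what sits at the reacting atoms in this reaction as drawn: `C1COC([C:9](=[CH2:6])/[CH:7]=[CH:3]\[CH:4]=[CH:5]/[CH3:11])O1>>C1COC(/[C:9]([CH3:6])=[CH:7]/[CH:3]=[CH:4]\[CH:5]=[CH2:11])O1`. A five-membered ring with two oxygen atoms is attached to the chain, and the ring carbon between those two oxygens bears C9. The step drawn here, read from left to right, is a [1,7]-sigmatropic hydrogen shift.

What is the reactant, then? It is a conjugated triene on a chain of seven carbons, and you can walk along it. C6 is a methylene end, doubly bonded to C9. C9 bears the ring and is singly bonded to C7. C7 and C3 share a double bond, C3 is singly bonded to C4, and C4 and C5 share a double bond. C5 carries C11, a methyl carbon with three hydrogens, H11 among them. C7, C3, C4 and C5 each bear one hydrogen and no other group. The ring therefore stands next to one end of the chain, on the neighbour of C6.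

Which bonds to hydrogen change? The H11-C11 bond breaks and the H11-C6 bond forms, so H11 passes from one end of the chain to the other. And the carbon skeleton? C11-C5, C4-C3 and C7-C9 each rise to a double bond. C5-C4, C3-C7 and C9-C6 each drop to a single bond.

What is new in the product? C9 now bears a methyl group, C6, beside the ring, and C5 now ends the chain in a methylene carbon, C11. No bond of the ring changes.

The geometries come from B3LYP-D3(BJ)/def2-SVP; the barriers, electronic energies in the gas phase, count from the reactant at its lowest located minimum. This step's barrier is 24.2 kcal/mol at M06-2X/def2-TZVP and 25.5 kcal/mol at ωB97M-V/def2-TZVP: it moves by +1.3 kcal/mol. Over 210 steps of the class, computed alike, that change has a median of +1.3 kcal/mol; its middle eight tenths run from +0.7 kcal/mol to +1.8 kcal/mol: this step lies inside that span. Add the class's median to a barrier at M06-2X/def2-TZVP: in eight of ten or more of these steps the sum lay within 0.6 kcal/mol of the barrier at ωB97M-V/def2-TZVP; on a next step of the class allow for as much. On this step itself 24.2 kcal/mol with the median added gives 25.5 kcal/mol, 0.0 kcal/mol from the 25.5 kcal/mol at ωB97M-V/def2-TZVP: within that allowance; with nothing added the two barriers lie 1.3 kcal/mol apart; this step is one of the 210 steps counted.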